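Question: for the ring-forming addition `CC(=O)[CH:2]=[N+:7]=[N-:5].NC(=O)[CH:6]=[CH2:9]>>CC(=O)[C@@H:2]1[N:7]=[N:5][CH2:9][C@H:6]1C(N)=O`, how high is the barrier, and what does that number depend on?

Read the structures as drawn. In `CC(=O)[CH:2]=[N+:7]=[N-:5]` the carbon C2 bears an acetyl group and is joined to N7, which carries the formal positive charge, while the terminal N5 carries the negative one. In `NC(=O)[CH:6]=[CH2:9]` the carbon C6 bears the primary amide group and C9 is an unsubstituted methylene end. C2-C6 forms and N5-C9 forms in the same step. The product `CC(=O)[C@@H]1N=NC[C@H]1C(N)=O` contains a ring of five atoms.

The forecaster reasoned that the acetyl group spreads out the negative charge of the diazo partner, which should stabilise the reactant and cost something in the barrier. It reasoned that the amide group likewise takes electron density out of the alkene, so that no frontier-orbital pairing would be strongly helped. The forecaster thought that joining C2 to the substituted C6 would be the poorer orientation and should add to the climb. For the reaction energy, one would expect a strong release from turning a pi bond and the dipole into two sigma bonds, trimmed by the expected loss of acetyl conjugation.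

A convention comes before any number: unless something else is named, an energy here is an electronic energy at ωB97M-V/def2-TZVP on geometries from B3LYP-D3(BJ)/def2-SVP in the gas phase, and a barrier is counted from the separated molecules. In that convention the saddle point stands for a 14.2 kcal/mol barrier in electronic energy above the separated molecules at ωB97M-V/def2-TZVP//B3LYP-D3(BJ)/def2-SVP in the gas phase. The blind forecast of 22.0 kcal/mol for the barrier in electronic energy above the separated molecules at ωB97M-V/def2-TZVP//B3LYP-D3(BJ)/def2-SVP in the gas phase was 7.8 kcal/mol too high. The two sides of the equation are separated by a reaction energy in electronic energy between the separate, relaxed molecules of the two sides at ωB97M-V/def2-TZVP//B3LYP-D3(BJ)/def2-SVP in the gas phase that comes to -36.4 kcal/mol. On this second quantity, the blind forecast of -33.0 kcal/mol for the reaction energy in electronic energy between the separate, relaxed molecules of the two sides at ωB97M-V/def2-TZVP//B3LYP-D3(BJ)/def2-SVP in the gas phase was 3.4 kcal/mol too high.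

Now the kind of energy. Zero-point energy is the vibrational energy that a molecule keeps even in its lowest quantum state. Including it leads to a 16.2 kcal/mol barrier in electronic energy with zero-point energy above the separated molecules at ωB97M-V/def2-TZVP//B3LYP-D3(BJ)/def2-SVP in the gas phase. The next kind is the enthalpy, where the calculation has a 15.2 kcal/mol barrier in enthalpy above the separated molecules at ωB97M-V/def2-TZVP//B3LYP-D3(BJ)/def2-SVP in the gas phase. With the thermal and entropic terms included, the same saddle point means a 29.6 kcal/mol barrier in free energy (harmonic, 1 atm) above the separated molecules at ωB97M-V/def2-TZVP//B3LYP-D3(BJ)/def2-SVP in the gas phase. Treating the low modes differently yields a 30.0 kcal/mol barrier in free energy (low modes after Grimme, 1 atm) above the separated molecules at ωB97M-V/def2-TZVP//B3LYP-D3(BJ)/def2-SVP in the gas phase. Changing the standard state as well leaves a 28.1 kcal/mol barrier in free energy (low modes after Grimme, 1 M) above the separated molecules at ωB97M-V/def2-TZVP//B3LYP-D3(BJ)/def2-SVP in the gas phase.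

Last, the starting point of the count. The two partners form a complex on the way to the saddle point, and from there the computed climb is a 22.6 kcal/mol barrier in electronic energy above the complex of the two partners at ωB97M-V/def2-TZVP//B3LYP-D3(BJ)/def2-SVP in the gas phase. The free-energy counterpart from that same zero is a 25.0 kcal/mol barrier in free energy (low modes after Grimme, 1 M) above the complex of the two partners at ωB97M-V/def2-TZVP//B3LYP-D3(BJ)/def2-SVP in the gas phase.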